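How high is the barrier when one ring turns through the plane of its neighbour across the single bond that joins them? OrbMol v2 (a neural network potential) produced the energies and structures. The answer starts from the drawings, each of which pairs an aromatic ring containing nitrogen with a chlorinated phenyl ring.

Molecule A, `[CH2:5](CCCC)[c:7]1[n:2](-[c:4]2[c:1](Cl)cc(c[c:8]2[Cl:9])C(F)(F)F)[n:6]nc1`, joins a triazole ring through N2-C4 to a phenyl ring that carries a trifluoromethyl group opposite C4, and a pentyl chain starts at C5. Of the four atoms beside the axis of molecule A, C1 bears a chlorine, C8 bears a chlorine, C7 bears a methylene carbon and N6 is bare. Molecule B, `[c:13]1(-[c:10]2[c:15](C(=[O:12])N)sc([n:16]2)-c2nc(N)ncc2)[cH:11]cc(Cl)c[c:17]1Cl`, joins a thiazole ring through C10-C13 to a phenyl ring; the thiazole also holds an aminopyrimidine ring, and O12 is the carbonyl oxygen of a primary amide. Next to the axis of molecule B, N16 is bare, C15 bears an acyl carbon, C11 bears a hydrogen and C17 bears a chlorine. Molecule C, `[c:25]1([c:24](ccc[c:23]1[Cl:20])Cl)-[c:18]1[c:21]([C:19](=O)Nc2ccc(N(CC)CC)cc2)c(CCC)o[n:22]1`, joins an isoxazole ring through C25-C18 to a phenyl ring; the isoxazole also holds a propyl chain, and C19 belongs to an amide whose nitrogen carries a phenyl ring with a diethylamino group. Of the four atoms beside the axis of molecule C, C24 bears a chlorine, C23 bears a chlorine, N22 is bare and C21 bears an acyl carbon. In each the step is a biaryl-type turn through the plane. How do the barriers of these molecules rank?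

Each path can be read atom by atom, beginning with the thiazole and its phenyl ring. At the top of the barrier C15 of molecule B faces C11 and N16 faces C17. In the starting form the twist about C10-C13 of molecule B is about 70°, at the top of the barrier 1°, in the final form about 70°. Where C15 of molecule B passes C11, O12···H11 closes to 2.21 Å at the top of the barrier. The isoxazole path follows, with a chlorine on each side of the phenyl ring. In the flat form of molecule C C23 lines up with N22, and C24 with C21. The angle between the two ring planes of molecule C reads 2° at the top of the barrier, against about 85° in the starting form and about 75° in the final form. Where C23 of molecule C passes N22, Cl20···N22 closes to 2.74 Å at the top of the barrier. C21-C19 of molecule C turns as well on the way. The triazole path completes the set, with its pentyl chain attached beside the axis. At the top of the barrier C7 of molecule A faces C8 and N6 faces C1. The twist of one ring against the other of molecule A reads 5° at the top of the barrier, against about 70° in the starting form and about 70° in the final form. At the top of the barrier, where C7 of molecule A meets C8, H5···Cl9 is down to 2.49 Å. C5-C7 of molecule A turns as well on the way.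

The potential mimics ωB97M-V in def2-TZVPD. The energies follow in the same sequence of paths. Values are gas-phase electronic energy, counted from the first minimum. The thiazole path crosses an 8.0 kcal/mol barrier for molecule B. A single starting conformer stands behind each barrier. The end points of that path can then be compared. End minus start of molecule B comes to 0.4 kcal/mol, and the two count as level. Next comes a barrier of 21.0 kcal/mol for molecule C. The second minimum of molecule C sits 3.7 kcal/mol above the first. The triazole path passes over a saddle point 32.9 kcal/mol above the start for molecule A. End minus start of molecule A comes to 0.1 kcal/mol, and the two count as level.

Ranked by rising barrier: molecule B, molecule C, molecule A. Each entry in that order has its own ring system and its own side groups. These are different molecules, so a gap in barrier need not come from the axis alone. The order given here belongs to the paths described above. One way over the top was located per molecule, and others may exist.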